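In the alkene `C/[CH:9]=[CH:1]/C1CCCC1` each carbon of the double bond carries one alkyl group: C9 a methyl group and C1 a cyclopentyl group, drawn trans to each other. The partner `[N-:2]=[N+:8]=[O:3]` is a three-atom chain without substituents, with N2 at one end, O3 at the other and N8 between them. The change is drawn as `[N-:2]=[N+:8]=[O:3].C/[CH:9]=[CH:1]/C1CCCC1>>C[C@@H:9]1[O:3][N:8]=[N:2][C@H:1]1C1CCCC1`. The step drawn here, read from left to right, is a 1,3-dipolar cycloaddition of nitrous oxide to an alkene. The new bonds O3-C9 and N2-C1 close a ring of five atoms: O3, N8, N2, C1 and C9. C9-C1 drops to a single bond, and O3-N8 drops to a single bond. The methyl group stays on C9 and the cyclopentyl group on C1.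

The forecaster judged nitrous oxide a very stable partner that would cost much energy to bend. It reasoned that the alkyl groups would give the alkene no strong polarisation. The forecaster concluded that no electronic handle would bring the barrier down. The forecaster reasoned that trading two pi bonds for two sigma bonds should release energy. It expected the weak nitrogen-oxygen single bond and the cyclic azo linkage to give some of that back. The forecaster concluded that the product should still lie below the separated molecules.

For the energies that follow, unless something else is named, barriers are counted from the separated molecules and given in electronic energy, in the gas phase, at ωB97M-V/def2-TZVP//B3LYP-D3(BJ)/def2-SVP. The calculation gives a barrier of 28.4 kcal/mol at ωB97M-V/def2-TZVP//B3LYP-D3(BJ)/def2-SVP in the gas phase, in electronic energy, above the separated molecules. The blind forecast of 32.0 kcal/mol for the barrier in electronic energy above the separated molecules at ωB97M-V/def2-TZVP//B3LYP-D3(BJ)/def2-SVP in the gas phase proved 3.6 kcal/mol too high.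

The next question is what kind of energy is quoted. With zero-point energy included, the step has a barrier of 29.4 kcal/mol at ωB97M-V/def2-TZVP//B3LYP-D3(BJ)/def2-SVP in the gas phase, in electronic energy with zero-point energy, above the separated molecules. Enthalpy comes next, with a barrier of 28.6 kcal/mol at ωB97M-V/def2-TZVP//B3LYP-D3(BJ)/def2-SVP in the gas phase, in enthalpy, above the separated molecules. The free energy of activation is the Gibbs energy of the saddle point minus that of the separated reactants, with enthalpy and entropy both counted at a given temperature and standard state. The harmonic treatment yields a barrier of 41.5 kcal/mol at ωB97M-V/def2-TZVP//B3LYP-D3(BJ)/def2-SVP in the gas phase, in free energy (harmonic, 1 atm), above the separated molecules. Treating the low modes separately and changing the standard state brings a barrier of 39.4 kcal/mol at ωB97M-V/def2-TZVP//B3LYP-D3(BJ)/def2-SVP in the gas phase, in free energy (low modes after Grimme, 1 M), above the separated molecules.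

The level of theory is a separate choice. One set of structures, the saddle point and the minima on both sides as optimised at B3LYP-D3(BJ)/def2-SVP, gives a barrier in electronic energy above the separated molecules in the gas phase of 22.8 kcal/mol at B3LYP-D3(BJ)/def2-SVP, 26.2 kcal/mol at B3LYP-D3(BJ)/def2-TZVP, 31.3 kcal/mol at M06-2X/def2-TZVP, 27.6 kcal/mol at ωB97X-D/6-311+G(d,p) and 28.4 kcal/mol at ωB97M-V/def2-TZVP.

Continuum solvent comes last. In one case, at B3LYP-D3(BJ)/def2-SVP, in electronic energy, the SMD (solvation model based on density) continuum model of acetonitrile in place of the gas phase lowers the barrier, counted from the separated molecules, by 1.3 kcal/mol. In another, at B3LYP-D3(BJ)/def2-SVP, in electronic energy, the SMD (solvation model based on density) continuum model of toluene in place of the gas phase moves the barrier, counted from the separated molecules, by 0.6 kcal/mol: the two values count as about the same.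

The step ends with a -11.5 kcal/mol reaction energy at ωB97M-V/def2-TZVP//B3LYP-D3(BJ)/def2-SVP in the gas phase, in electronic energy, between the minima at the two ends of the path. Its separate molecules give a -14.6 kcal/mol reaction energy at ωB97M-V/def2-TZVP//B3LYP-D3(BJ)/def2-SVP in the gas phase, in electronic energy, between the separate, relaxed molecules of the two sides. The blind forecast of -13.0 kcal/mol for the reaction energy in electronic energy between the separate, relaxed molecules of the two sides at ωB97M-V/def2-TZVP//B3LYP-D3(BJ)/def2-SVP in the gas phase proved 1.6 kcal/mol too high, which counts as a hit.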